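`C[C:3]#[N+:5][O-:6].C[C@@H](Br)[CH:8]=[O:4]`

The bonds to make are C3-O4 and O6-C8, and the drawing to read them from is `C[C:3]#[N+:5][O-:6].C[C@@H](Br)[CH:8]=[O:4]>>C[C@@H](Br)[C@@H:8]1[O:6][N:5]=[C:3](C)[O:4]1`. The step drawn here, read from left to right, is a 1,3-dipolar cycloaddition of a nitrile oxide to a carbonyl group. Partner A is `C[C:3]#[N+:5][O-:6]`, which bears C3, N5 and O6, and partner B is `C[C@@H](Br)[CH:8]=[O:4]`, which bears O4 and C8.

C3 carries a methyl group, and C8 carries a hydrogen and the carbon with the bromine on it. In the product, C8, O6, N5, C3 and O4 make a five-membered ring. Nothing is drawn as breaking outright: O4-C8 drops to a single bond, and C3-N5 is drawn triple on the left and double on the right. Do the two new bonds come in one go? How far along is each at the transition state, and which partner hands electrons to the other?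

How far apart are the reacting atoms at that point? C3-O4 at the transition state, 1.96 Å, is shorter than O6-C8, 2.10 Å. Next to those stand a C3-O4 distance of 1.36 Å at the product end of the path and an O6-C8 distance of 1.43 Å.

To judge progress, a measure is needed: by bond order is meant the Wiberg bond order in the IAO basis, by charge the IAO charge, at B3LYP-D3(BJ)/def2-SVP. At the transition state, O6-C8 and C3-O4 are about equally far along. On average the two forming bonds stand at 31% of their change in bond order at the transition state. And the old multiple bonds? The structure has a C3-N5 bond order of 2.16 and an O4-C8 bond order of 1.55. The transition state is early, and along the path the bonds change in one stage.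

Which way does charge move? Partner A has given up 0.10 e of charge at the transition state, and partner B has taken up 0.10 e of charge at the transition state. On the frontier orbitals, the gap from the HOMO of partner A to the LUMO of partner B at B3LYP-D3(BJ)/def2-SVP, 5.2 eV, is smaller than the gap from the HOMO of partner B to the LUMO of partner A at B3LYP-D3(BJ)/def2-SVP, 8.2 eV.

How high is the climb? For the energies, the level is ωB97M-V/def2-TZVP//B3LYP-D3(BJ)/def2-SVP in the gas phase and the energies are given in free energy (low modes after Grimme, 1 atm), unless something else is named; a barrier is counted from the complex of the two partners. The calculation puts the step at a barrier in free energy (low modes after Grimme, 1 atm) above the complex of the two partners at ωB97M-V/def2-TZVP//B3LYP-D3(BJ)/def2-SVP in the gas phase that comes to 18.0 kcal/mol.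

What does it cost to bend each partner into shape? The electronic distortion energy of partner B at B3LYP-D3(BJ)/def2-SVP in the gas phase, 5.6 kcal/mol, is smaller than that of partner A, 25.5 kcal/mol. The 25.5 kcal/mol of electronic energy to distort partner A, the 5.6 kcal/mol of electronic energy to distort partner B and the electronic interaction energy of -24.2 kcal/mol between them add up to the barrier of 6.9 kcal/mol in electronic energy above the separated molecules at B3LYP-D3(BJ)/def2-SVP in the gas phase.

Where does the step end? The path closes with a reaction energy of -29.5 kcal/mol in free energy (low modes after Grimme, 1 atm) between the minima at the two ends of the path at ωB97M-V/def2-TZVP//B3LYP-D3(BJ)/def2-SVP in the gas phase.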